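The forecaster could see the structures and the bonds that change, and it could see no energy, no length and no bond order from the calculation. The reaction as drawn is `O=c1o[cH:3][c:8](-c2ccccc2)[cH:1][cH:7]1.FC(F)(F)[C:4]#[CH:9]>>O=C1O[C@@H:3]2[C:8](c3ccccc3)=[CH:1][C@H:7]1[C:4](C(F)(F)F)=[CH:9]2`. As drawn, from left to right, this step is a Diels-Alder reaction of a 2-pyrone with an alkyne. Partner A is `O=c1[cH:7][cH:1][c:8](-c2ccccc2)[cH:3]o1`, which bears C1, C3, C7 and C8, and partner B is `[CH:9]#[C:4]C(F)(F)F`, which bears C4 and C9.

The drawing can be read atom by atom. In the ring of partner A, C3 stands next to the ring oxygen, C8 bears the phenyl group, and C7 stands next to the carbonyl carbon. In partner B, C4 carries the trifluoromethyl group and C9 is the terminal carbon. Two bonds form, C7-C4 and C3-C9. In the drawn product C8-C3 and C7-C1 are single bonds, C1-C8 is a double bond, and the triple bond C4-C9 has become a double bond.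

The forecaster pictured the pyrone ring as the four-carbon diene and the alkyne as the two-carbon partner. It reasoned, mistakenly, that the ring oxygen fed electron density into C3 and made that carbon the most nucleophilic end of the diene, when in fact that oxygen feeds C8 and C7, and C3 is the electrophilic end. It argued that the trifluoromethyl group left C9 as the more electrophilic alkyne carbon. On the forecaster's view, C3 should therefore reach for C9 first, so C3-C9 should be clearly shorter at the transition state than C7-C4. On the same view, the forecaster expected C7-C4 to trail because C7 sat next to the electron-poor carbonyl. The forecaster concluded with a figure for each of the two lengths. The forecaster reasoned that the pyrone would pay for giving up its ring stabilization, and that the strongly activated alkyne would lower the cost. It weighed these two effects and concluded with one figure for the barrier. The forecaster judged the transition state to be central, since the forming bonds should still be long and the ring should not yet be fully pyramidalized.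

In the calculation, the path has a single stage, and the saddle point has a single imaginary frequency of 469i cm-1. The optimised structure there has C7-C4 measuring 2.32 Å at the transition state. The forecast of 2.50 Å for C7-C4 came out 0.18 Å too long. The other forming bond comes with C3-C9 measuring 2.19 Å. The forecast of 2.12 Å for C3-C9 came out 0.07 Å too short, which counts as a hit. The path closes with C7-C4 measuring 1.52 Å at the product end of the path and C3-C9 measuring 1.52 Å. Along the reaction coordinate itself, of the stretching of the two forming bonds in the imaginary mode, C3-C9 makes up 59%.

For the electronic picture of the bonds, the charges are IAO charges and the bond orders are of Wiberg's kind, in the IAO basis, at B3LYP-D3(BJ)/def2-SVP. The two forming bonds show a C7-C4 bond order of 0.27 at the transition state and a C3-C9 bond order of 0.34. The ring of partner A has a C1-C8 bond order of 1.38, a C7-C1 bond order of 1.44 and a C8-C3 bond order of 1.33. Partner B has a C4-C9 bond order of 2.47. C7-C4 has covered 28% of the way to its product bond order, and C3-C9 has covered 34% of the way to its product bond order. The two forming bonds have made 31% of their change in bond order on average. On the position of this point along the path, the blind forecast that the transition state would be central does not hold: the saddle point is early.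

For the energies that come next, energies are given in electronic energy at ωB97M-V/def2-TZVP//B3LYP-D3(BJ)/def2-SVP in the gas phase, unless something else is named, and a barrier is counted from the separated molecules. From one side of the reaction to the other, the computed result is a reaction energy of -47.9 kcal/mol in electronic energy between the separate, relaxed molecules of the two sides at ωB97M-V/def2-TZVP//B3LYP-D3(BJ)/def2-SVP in the gas phase. The barrier can be taken apart partner by partner. The 16.7 kcal/mol of electronic energy to distort partner A, the 13.1 kcal/mol of electronic energy to distort partner B and the electronic interaction energy of -14.9 kcal/mol between them add up to the barrier of 14.9 kcal/mol in electronic energy above the separated molecules at B3LYP-D3(BJ)/def2-SVP in the gas phase. A continuum treatment of the medium is one further question. Going from the gas phase to the SMD (solvation model based on density) continuum model of acetonitrile at B3LYP-D3(BJ)/def2-SVP, in electronic energy, moves the barrier, counted from the separated molecules, by 0.9 kcal/mol, which counts as about the same. Across the methods, with the saddle point and the minima on both sides kept as optimised at B3LYP-D3(BJ)/def2-SVP, the barrier in electronic energy above the separated molecules in the gas phase comes to 14.9 kcal/mol at B3LYP-D3(BJ)/def2-SVP, 18.6 kcal/mol at B3LYP-D3(BJ)/def2-TZVP, 17.8 kcal/mol at M06-2X/6-311+G(d,p), 20.5 kcal/mol at ωB97X-D/6-311+G(d,p) and 19.4 kcal/mol at ωB97M-V/def2-TZVP. The blind forecast of 25.0 kcal/mol for the barrier in electronic energy above the separated molecules at ωB97M-V/def2-TZVP//B3LYP-D3(BJ)/def2-SVP in the gas phase came out 5.6 kcal/mol too high.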